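The bonds to be made and broken are named by the atom labels of `CC[CH:7]=[N+:5]=[N-:2].N#C[C:6]#[C:4]C#N>>CC[C@@H:7]1[N:5]=[N:2][C:4](C#N)=[C:6]1C#N`: C7-C6 and N2-C4 are the two new bonds, while C7-N5 drops to a single bond and C6-C4 drops to a double bond. The step drawn here, read from left to right, is a 1,3-dipolar cycloaddition of a diazo compound to an alkyne.

In the diazo compound, C7 carries an ethyl group and one hydrogen, and a double bond joins it to N5, the central nitrogen, which is drawn with a formal positive charge. A second double bond joins N5 to the terminal nitrogen N2, which is drawn with a formal negative charge. The three atoms C7, N5 and N2 form an open chain, and its two ends are the atoms that take up the new bonds. In the alkyne, a triple bond joins C6 and C4, and each of these two carbons carries one cyano group and no hydrogen. The alkyne is symmetrical as drawn: swapping the labels on C6 and C4 gives the same molecule. The labels pair C7 with C6 and N2 with C4. Neither cyano group takes part in a bond change, and the ethyl group on C7 stays as it is. N5-N2 is drawn as a double bond on both sides of the arrow. The product is a neutral ring of five atoms, and the formal charges of the diazo group are gone. In that ring C7 is a saturated carbon and a stereocentre, drawn in one configuration, and it bears the ethyl group and the hydrogen; C4 and C6 each bear their cyano group.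

Barriers from the complex of the two partners, in electronic energy, in the gas phase, on geometries optimised at B3LYP-D3(BJ)/def2-SVP. Counted from the separated molecules this step's barrier at B3LYP-D3(BJ)/def2-SVP is 0.7 kcal/mol: the two first bind to a complex 7.5 kcal/mol below them, and it is from that complex that the climb to the saddle point starts; so the barriers here count from it. The depth of the complex is no sharp number here: in a double-zeta basis close partners borrow each other's basis functions, and that lowers both the complex and the transition state by a few kcal/mol against the separated molecules. At B3LYP-D3(BJ)/def2-SVP this step's barrier is 8.2 kcal/mol, at B3LYP-D3(BJ)/def2-TZVP 8.0 kcal/mol: a move by -0.2 kcal/mol. For that change the class's median is +0.8 kcal/mol over 248 steps computed alike; eight of ten lie between -0.1 kcal/mol and +1.7 kcal/mol; this step lies under the lower end of that span. For a next step of this class computed alike: add the class's median to the barrier at B3LYP-D3(BJ)/def2-SVP and allow for 0.9 kcal/mol: in eight of ten or more of these steps the sum lay that near the barrier at B3LYP-D3(BJ)/def2-TZVP. For this step the sum did not come within the allowance: 9.0 kcal/mol, 1.0 kcal/mol from its barrier at B3LYP-D3(BJ)/def2-TZVP; without the median added the miss is 0.2 kcal/mol; this step is itself among the 248 steps counted.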